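What stands on the reacting atoms? In `C/[N+:5]([O-:3])=[CH:1]/c1ccc(F)cc1` the carbon C1 bears a para-fluorophenyl ring and a hydrogen, N5 bears a methyl group and a formal positive charge, and O3 bears the formal negative charge. In `C[C:7]#[CH:6]` the carbon C6 carries only a hydrogen, while C7 carries a methyl group. The product `C[N:5]1[O:3][C:7](C)=[CH:6][C@H:1]1c1ccc(F)cc1` shows what has to happen: C1-C6 forms and O3-C7 forms, C1-N5 drops to a single bond, and the triple bond C6-C7 becomes a double bond. At the transition state the reacting atoms form a ring of five atoms.

How high would one place the climb from the drawings alone? The forecaster reasoned that an alkyne without an activating group should make the addition moderately demanding. It reasoned that the methyl group on C7 would add to the cost where the oxygen attaches. The aryl group on C1 was expected to give up some conjugation as C1 pyramidalises. The forecaster thought that the dipole and a simple alkyne should still pair well. For the energy of reaction, the forecaster argued that trading two pi bonds for two sigma bonds should release much energy, and that an alkyne should release more than an alkene would. Ring closure and the lost aryl conjugation were expected to take some of this back.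

What must be fixed before a number means anything? The convention: the level is M06-2X/def2-TZVP//B3LYP-D3(BJ)/def2-SVP in the gas phase and the energies are given in electronic energy, unless something else is named; a barrier is counted from the separated molecules. For this saddle point the calculation finds a 17.9 kcal/mol barrier in electronic energy above the separated molecules at M06-2X/def2-TZVP//B3LYP-D3(BJ)/def2-SVP in the gas phase. On the barrier, the blind forecast of 18.0 kcal/mol for the barrier in electronic energy above the separated molecules at M06-2X/def2-TZVP//B3LYP-D3(BJ)/def2-SVP in the gas phase came out 0.1 kcal/mol too high, which counts as a hit. Across the whole step the computed result is a reaction energy of -43.6 kcal/mol in electronic energy between the separate, relaxed molecules of the two sides at M06-2X/def2-TZVP//B3LYP-D3(BJ)/def2-SVP in the gas phase. The blind forecast of -40.0 kcal/mol for the reaction energy in electronic energy between the separate, relaxed molecules of the two sides at M06-2X/def2-TZVP//B3LYP-D3(BJ)/def2-SVP in the gas phase came out 3.6 kcal/mol too high.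

Which other values can the same geometries carry? Side by side, with the saddle point and the minima on both sides kept as optimised at B3LYP-D3(BJ)/def2-SVP, the barrier in electronic energy above the separated molecules in the gas phase comes to 12.0 kcal/mol at B3LYP-D3(BJ)/def2-SVP, 16.7 kcal/mol at B3LYP-D3(BJ)/def2-TZVP, 14.0 kcal/mol at M06-2X/def2-SVP, 10.7 kcal/mol at PBE0-D3(BJ)/def2-SVP and 17.9 kcal/mol at M06-2X/def2-TZVP. With the functional kept and the basis changed, going from B3LYP-D3(BJ)/def2-SVP to B3LYP-D3(BJ)/def2-TZVP//B3LYP-D3(BJ)/def2-SVP, in electronic energy in the gas phase, raises the barrier, counted from the separated molecules, by 4.7 kcal/mol. With the basis kept, going from B3LYP-D3(BJ)/def2-SVP to M06-2X/def2-SVP//B3LYP-D3(BJ)/def2-SVP, in electronic energy in the gas phase, raises the barrier, counted from the separated molecules, by 2.0 kcal/mol. For the remaining functional, going from B3LYP-D3(BJ)/def2-SVP to PBE0-D3(BJ)/def2-SVP//B3LYP-D3(BJ)/def2-SVP, in electronic energy in the gas phase, lowers the barrier, counted from the separated molecules, by 1.3 kcal/mol.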